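Start with the groups on the reacting atoms in `[CH2:5]=[S+:4][O-:6].CO[CH:8]=[CH2:3]>>CO[C@@H:8]1[O:6][S:4][CH2:5][CH2:3]1`: on the alkene, C8 carries a methoxy group and one hydrogen, while the other alkene carbon, C3, is a plain methylene. The step drawn here, read from left to right, is a 1,3-dipolar cycloaddition of a sulfine (a thiocarbonyl oxide) to an alkene. What do you have in the sulfine? A chain of three atoms: the methylene carbon C5, then S4 with its formal positive charge, then O6 with its formal negative charge. Which bonds change? The ends of that chain join the two alkene carbons: C5-C3 forms and O6-C8 forms. C5-S4 drops to a single bond, and C3-C8 drops to a single bond. And what is new in the product? A neutral five-membered ring with S4 bonded to O6, and C8 is now a stereocentre bearing methoxy, hydrogen and O6.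

B3LYP-D3(BJ)/def2-SVP, gas phase, for energies, geometries and harmonic frequencies alike; in this class two molecules meet at the saddle point, and both barriers count from the separated molecules. No vibration is ever at rest; what all of them keep at absolute zero is the zero-point energy, and its change enters the barrier. In electronic energy the barrier is 3.2 kcal/mol, with zero-point energy 4.8 kcal/mol: this step's correction comes to +1.6 kcal/mol. 491 steps counted for the class: a median correction of +1.5 kcal/mol, four in five between +1.3 kcal/mol and +1.8 kcal/mol; this step's correction lies inside that range. On a further step of the class add 1.5 kcal/mol to the electronic barrier and keep a margin of 0.3 kcal/mol: that held in at least four of five counted steps. On this step the rule predicts 4.7 kcal/mol, the calculation finds 4.8 kcal/mol, 0.1 kcal/mol away, inside the margin. The def2-SVP basis is too small for the bonds of oxidised sulfur. This step's electronic barrier is better taken from ωB97M-V/def2-TZVP, which on the same geometries gives 14.4 kcal/mol.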